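`[CH:1]#[N+:5][O-:6].C[C:8](C(F)(F)F)=[O:4]`

Read from the structures as drawn, the carbon end of the nitrile oxide, C1, bears one hydrogen beside its link to N5, and the carbonyl carbon of the ketone, C8, bears a methyl group and a trifluoromethyl group: `[CH:1]#[N+:5][O-:6].C[C:8](C(F)(F)F)=[O:4]>>C[C@@:8]1(C(F)(F)F)[O:6][N:5]=[CH:1][O:4]1`. As drawn, from left to right, this step is a 1,3-dipolar cycloaddition of a nitrile oxide to a carbonyl group.

The nitrile oxide is a chain of three heavy atoms, C1, N5 and O6, linked in that sequence. C1 is joined to N5 by a triple bond, and N5 to O6 by a single bond. N5 carries a formal positive charge and O6 a formal negative charge. In the ketone, C8 is joined to O4 by a double bond, and neither atom carries a formal charge. The three fluorine atoms stand on the carbon next to C8, and the methyl group stands on C8 itself, so both groups belong to the carbonyl partner.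

Two bonds form. C1-O4 joins the carbon end of the nitrile oxide to the carbonyl oxygen, and O6-C8 joins the oxygen end of the nitrile oxide to the carbonyl carbon. O4-C8 drops to a single bond. C1-N5, a triple bond on the left, is drawn as a double bond on the right. N5-O6 is drawn as a single bond on both sides.

The new ring runs through C8, O6, N5, C1 and O4, and none of its atoms carries a formal charge. C1 now bears its hydrogen and O4, and C8 bears four different groups, with one configuration drawn at that centre.

Counted from the separated molecules; in this class two molecules meet at the saddle point; all at B3LYP-D3(BJ)/def2-SVP in the gas phase, the geometries and harmonic frequencies too. The energy that vibrations keep at absolute zero, the zero-point energy, differs between starting point and saddle point: that difference is added. In electronic energy 10.3 kcal/mol, with zero-point energy 11.9 kcal/mol: this reaction's correction comes to +1.6 kcal/mol. In the 47 reactions counted for this class the median correction is +1.0 kcal/mol, four in five from +0.7 kcal/mol to +1.7 kcal/mol. A margin of 0.7 kcal/mol around the electronic barrier plus 1.0 kcal/mol took in at least four in five of these reactions: keep it for a further reaction. For this reaction the sum is 11.3 kcal/mol, the computed barrier 11.9 kcal/mol: a gap of 0.6 kcal/mol, inside the margin.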